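On seeing the reaction `C[C@:2]1([CH:4]=O)[CH:3]=[CH:1][CH:9]=[C:8]1c1ccc(C(F)(F)F)cc1>>C[C:2]1=[C:8](c2ccc(C(F)(F)F)cc2)[CH:9]=[CH:1][C@@H:3]1[CH:4]=O`, the forecaster pictured a bridge with the aldehyde carbon C4 bonded in part to both C2 and C3. The step drawn here, read from left to right, is a [1,5]-sigmatropic shift of an acyl group around a cyclopentadiene ring.

The reactant is built on a five-membered carbon ring. Going round it, the atoms are C2, C3, C1, C9 and C8. C2 is quaternary and bears a methyl group and the formyl group, whose carbon is C4. C8 bears a phenyl ring with a trifluoromethyl group para to the bond that joins it to C8. The reactant has its double bonds at C3-C1 and C9-C8, and the product has them at C2-C8 and C1-C9. In the step, C4-C2 breaks and C4-C3 forms. C3-C1 and C9-C8 drop to single bonds, while C2-C8 and C1-C9 rise to double bonds. In the product, C3 carries a hydrogen atom and the formyl group, and the methyl group stays on C2.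

The forecaster expected the formyl group to be a good migrator. The forecaster reasoned that the carbonyl carbon offered a low-lying empty orbital to accept electron density from the diene in the bridged arrangement. The forecaster thought that the carbonyl oxygen could also lean into the developing bonding. That help should bring the barrier below what a plain alkyl migrant would need. The small formyl group was thought to be the best case of this type. The forecaster argued that the aryl group on C8 would stay conjugated with the diene in reactant and product. It reasoned that this group would not strongly bias the direction. The forecaster concluded that the transition state would be central. The forecaster expected a nearly symmetric bridge, with C4-C2 somewhat the shorter and C4-C3 slightly the longer of the two bonds.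

How high does the climb go, and where do the atoms stand at its top? Unless something else is named, an energy here is an electronic energy at ωB97M-V/def2-TZVP on geometries from B3LYP-D3(BJ)/def2-SVP in the gas phase, and a barrier is counted from the reactant at its lowest located minimum. The search for the top of the climb ends at a saddle point with a single imaginary frequency of 460i cm-1. The path runs in one stage. For the step as drawn, the calculation finds a 0.3 kcal/mol reaction energy in electronic energy between the separate, relaxed molecules of the two sides at ωB97M-V/def2-TZVP//B3LYP-D3(BJ)/def2-SVP in the gas phase. The height of the climb comes next. With the saddle point and the minima on both sides kept as optimised at B3LYP-D3(BJ)/def2-SVP, the barrier in electronic energy above the reactant at its lowest located minimum in the gas phase comes to 16.1 kcal/mol at B3LYP-D3(BJ)/def2-SVP, 16.0 kcal/mol at B3LYP-D3(BJ)/6-31G(d), 15.8 kcal/mol at B3LYP-D3(BJ)/def2-TZVP, 12.8 kcal/mol at PBE0-D3(BJ)/def2-TZVP and 16.0 kcal/mol at ωB97M-V/def2-TZVP. The blind forecast of 23.0 kcal/mol for the barrier in electronic energy above the reactant at its lowest located minimum at ωB97M-V/def2-TZVP//B3LYP-D3(BJ)/def2-SVP in the gas phase lies 7.0 kcal/mol over the calculated value.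

Then comes the geometry at the top of the climb, starting with the bond that breaks. The path opens with C4-C2 measuring 1.55 Å at the reactant end of the path. Next comes C4-C2 measuring 1.87 Å at the transition state. The forecast of 2.02 Å for C4-C2 is 0.15 Å longer than the calculated value and counts as a hit. The optimised structure also has C4-C3 measuring 1.87 Å. For the forming bond, the forecast of 2.15 Å for C4-C3 is 0.28 Å longer than the calculated value. The path ends with C4-C3 measuring 1.53 Å at the product end of the path. Set side by side, C4-C3 at the transition state, 1.87 Å, and C4-C2, 1.87 Å, are about the same.

Now the bonding. Here the charges are IAO charges and the bond orders are of Wiberg's kind, in the IAO basis, at B3LYP-D3(BJ)/def2-SVP. The computed structure has C4-C3 with a bond order of 0.45 at the transition state and C4-C2 with a bond order of 0.44. Next come the bonds of the ring. The ring carries C2-C8 with a bond order of 1.24 and C1-C9 with a bond order of 1.45. Beside them stand C3-C1 with a bond order of 1.31 and C9-C8 with a bond order of 1.38. Now the motion at the top of the climb. Of the stretching of the two forming and breaking bonds in the imaginary mode, C4-C3 makes up 52%, and of the stretching of the two forming and breaking bonds in the imaginary mode, C4-C2 makes up 48%. How far have the two bonds come? C4-C3 has covered 46% of the way to its product bond order at the transition state, and C4-C2 has covered 53% of the way to its product bond order. On average the two forming and breaking bonds stand at 49% of their change in bond order, with a synchronicity of 0.93 at the transition state. As for the look of the transition state, the blind forecast that the transition state would be central holds: the saddle point is central.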